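In `[O:2]=[C:6]=[CH:9][C:5](=[O:4])Br` the acyl carbon C5 carries the bromine and the carbonyl oxygen O4. C9 bears one hydrogen and links C5 to the ketene carbon C6, which holds O2 by a double bond. In `[CH:7]#[C:3]C` the methyl group sits on C3, and C7 is the terminal alkyne carbon with its hydrogen. The whole step, with these labels, is `Br[C:5]([CH:9]=[C:6]=[O:2])=[O:4].C[C:3]#[CH:7]>>C[c:3]1[c:6](=[O:2])[cH:9][c:5](Br)[o:4][cH:7]1`. The step drawn here, read from left to right, is a [4+2] cycloaddition of an alpha-oxoketene with an alkyne to a 4H-pyran-4-one. Two bonds form, O4-C7 and C6-C3. C5-C9 rises to a double bond, C3-C7 drops to a double bond, O4-C5 drops to a single bond, and C9-C6 drops to a single bond. The bromine stays on C5, the methyl group stays on C3, and O2 remains a carbonyl oxygen on C6. The drawn product has a six-membered ring.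

The forecaster reasoned that the bromine would withdraw density from the ketene and lower its acceptor orbital. It expected that effect to pull the barrier down. Against that, an alkyne should be a poorer partner than a ketone or an electron-rich alkene. The forecaster reasoned that two new sigma bonds and a conjugated ring would replace the pi bonds of the alkyne and the cumulated ketene system. It expected a strongly downhill step for that reason.

One saddle point can be quoted by several numbers, all of them correct. Unless something else is named, an energy here is an electronic energy at ωB97M-V/def2-TZVP on geometries from B3LYP-D3(BJ)/def2-SVP in the gas phase, and a barrier is counted from the separated molecules. For the step as drawn, the calculation arrives at a barrier in electronic energy above the separated molecules at ωB97M-V/def2-TZVP//B3LYP-D3(BJ)/def2-SVP in the gas phase that comes to 26.0 kcal/mol. The blind forecast of 23.0 kcal/mol for the barrier in electronic energy above the separated molecules at ωB97M-V/def2-TZVP//B3LYP-D3(BJ)/def2-SVP in the gas phase lies 3.0 kcal/mol under the calculated value.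

The complex that the two partners form is a second starting point, and there the calculation reports a barrier in electronic energy above the complex of the two partners at ωB97M-V/def2-TZVP//B3LYP-D3(BJ)/def2-SVP in the gas phase that comes to 28.5 kcal/mol. For the gap between the two zeros, counted from the complex of the two partners the barrier in electronic energy at B3LYP-D3(BJ)/def2-SVP in the gas phase is 3.6 kcal/mol higher than counted from the separated molecules. One caution: in a basis of this size each partner borrows the other's basis functions once the two are close, which lowers the complex and the transition state by a few kcal/mol against the separated molecules (basis-set superposition).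

Now the geometries stay as they are and the method for the energy changes. The barrier in electronic energy above the separated molecules in the gas phase, always with the saddle point and the minima on both sides as optimised at B3LYP-D3(BJ)/def2-SVP, comes to 17.9 kcal/mol at B3LYP-D3(BJ)/def2-SVP, 26.8 kcal/mol at M06-2X/def2-TZVP, 22.7 kcal/mol at ωB97X-D/def2-SVP and 26.0 kcal/mol at ωB97M-V/def2-TZVP. Relative to the method of the geometries, in electronic energy in the gas phase, the change from B3LYP-D3(BJ)/def2-SVP to M06-2X/def2-TZVP//B3LYP-D3(BJ)/def2-SVP raises the barrier, counted from the separated molecules, by 8.9 kcal/mol. A second shift belongs beside it: in electronic energy in the gas phase, the change from B3LYP-D3(BJ)/def2-SVP to ωB97X-D/def2-SVP//B3LYP-D3(BJ)/def2-SVP raises the barrier, counted from the separated molecules, by 4.8 kcal/mol.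

Continuum solvent comes last, with two models for each of two solvents. Going from the gas phase to a conductor-like polarizable continuum model of toluene at B3LYP-D3(BJ)/def2-SVP, in electronic energy, raises the barrier, counted from the separated molecules, by 1.2 kcal/mol. The second model of that solvent adds one further entry: going from the gas phase to the SMD (solvation model based on density) continuum model of toluene at B3LYP-D3(BJ)/def2-SVP, in electronic energy, raises the barrier, counted from the separated molecules, by 1.5 kcal/mol. For the other solvent, going from the gas phase to a conductor-like polarizable continuum model of acetonitrile at B3LYP-D3(BJ)/def2-SVP, in electronic energy, raises the barrier, counted from the separated molecules, by 2.2 kcal/mol. The companion entry reads across the same pair of media: going from the gas phase to the SMD (solvation model based on density) continuum model of acetonitrile at B3LYP-D3(BJ)/def2-SVP, in electronic energy, raises the barrier, counted from the separated molecules, by 2.5 kcal/mol.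

The step leads to the pyranone ring. The two sides differ by a reaction energy of -45.6 kcal/mol in electronic energy between the separate, relaxed molecules of the two sides at ωB97M-V/def2-TZVP//B3LYP-D3(BJ)/def2-SVP in the gas phase. The blind forecast of -55.0 kcal/mol for the reaction energy in electronic energy between the separate, relaxed molecules of the two sides at ωB97M-V/def2-TZVP//B3LYP-D3(BJ)/def2-SVP in the gas phase lies 9.4 kcal/mol under the calculated value. The path has a reaction energy of -43.2 kcal/mol in electronic energy between the minima at the two ends of the path at ωB97M-V/def2-TZVP//B3LYP-D3(BJ)/def2-SVP in the gas phase. The geometries' method gives a reaction energy of -46.4 kcal/mol in electronic energy between the minima at the two ends of the path at B3LYP-D3(BJ)/def2-SVP in the gas phase.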